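The forecaster thought first of cost on seeing the two structures. The reaction in question is `O=[CH:8]/[CH:9]=C\[C:6]#[N:5]>>O=[CH:8][N:5]=[c:6]1c[cH:9]1`. As drawn, C8 is the formyl carbon, bonded to C9 on the left and to N5 on the right. C6 is the cyano carbon. Two bonds form, C8-N5 and C9-C6, and C8-C9 breaks. C6 and N5 are joined by a triple bond on the left and by a double bond on the right. C9 and C6 close a ring of three atoms with the carbon between them.

What should the product side cost? The forecaster reasoned that a small ring with an exocyclic double bond on C6 should be expensive. It reasoned that the formyl group would trade its conjugation with the alkene for a weaker stabilisation on nitrogen. It expected the nitrile to have to bend and rehybridise at both ends, with the nitrogen lone pair swinging round to meet C8.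

How high should the barrier be? The forecaster reasoned that the barrier should be set by the bending of a nitrile and the closing of a small ring in one motion.

And what should the saddle point look like? The forecaster expected a late transition state that looks like the costly product. It pictured C8-C9 on its way to breaking. It pictured C9-C6 already drawn in from its separation in the reactant.

What does the step cost in the calculation? What follows is electronic energy at ωB97M-V/def2-TZVP on geometries from B3LYP-D3(BJ)/def2-SVP in the gas phase wherever nothing else is named, with each barrier counted from the minimum at the reactant end of the path. For the step as a whole the calculation finds a reaction energy in electronic energy between the minima at the two ends of the path at ωB97M-V/def2-TZVP//B3LYP-D3(BJ)/def2-SVP in the gas phase that comes to 33.9 kcal/mol.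

How high is the climb? It comes out as an 89.4 kcal/mol barrier in electronic energy above the minimum at the reactant end of the path at ωB97M-V/def2-TZVP//B3LYP-D3(BJ)/def2-SVP in the gas phase. The blind forecast of 75.0 kcal/mol for the barrier in electronic energy above the minimum at the reactant end of the path at ωB97M-V/def2-TZVP//B3LYP-D3(BJ)/def2-SVP in the gas phase was 14.4 kcal/mol too low.

Where do the atoms stand at the saddle point? The new bond to nitrogen shows a C8-N5 distance of 1.40 Å at the product end of the path and a C8-N5 distance of 1.71 Å at the transition state. The closing ring bond finishes with a C9-C6 distance of 1.42 Å at the product end of the path and passes through a C9-C6 distance of 2.08 Å at the transition state. The forecast of 1.75 Å for C9-C6 was 0.33 Å too short. The breaking bond opens with a C8-C9 distance of 1.49 Å at the reactant end of the path and reaches a C8-C9 distance of 2.39 Å at the transition state. The forecast of 2.10 Å for C8-C9 was 0.29 Å too short.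

What happens on the atoms themselves? Bond orders are Wiberg bond orders in the IAO basis and charges are IAO charges, at B3LYP-D3(BJ)/def2-SVP. The path runs from C9 with a charge of -0.16 e at the reactant end of the path to C9 with a charge of -0.30 e at the transition state. At nitrogen the stretch runs from N5 with a charge of -0.19 e at the reactant end of the path to N5 with a charge of -0.27 e at the transition state.

How far has each bond come? The optimised structure carries a bond order of 0.54 for C8-N5, a bond order of 0.21 for C9-C6 and a bond order of 0.29 for C8-C9. C8-N5 has made 49% of its change in bond order, and C9-C6 has made 19% of its change in bond order. C8-C9 has made 73% of its change in bond order. The three forming and breaking bonds have made 47% of their change in bond order on average. As for the route, the path has a single stage. Along the path C9-C6 lags behind C8-C9. The blind forecast that the transition state would be late does not hold: the saddle point is central.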